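Consider the reactant end of this path, the species `C[C:7](=[CH2:8])[C-:6](C1OCCO1)[N+:2](C)=[CH2:5]`. Its open chain begins at the methylene carbon C8, which is double-bonded to C7. C7 carries a methyl group and is joined to C6. C6 carries a dioxolane ring and the formal negative charge, and it is joined to N2. N2 carries a second methyl group and the formal positive charge, and it is double-bonded to the methylene carbon C5. C5 and C8 thus stand at the two ends of the chain, and in this drawing they share no bond.

The species drawn on the other side is `C[C:7]1=[C:6](C2OCCO2)[N:2](C)[CH2:5][CH2:8]1`. Here a ring runs through N2, C5, C8, C7 and C6, and the formal charges of the reactant are gone. N2 now holds three single bonds, to its methyl group, to C5 and to C6. The dioxolane ring and both methyl groups stand on the same atoms in the two drawings.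

The step drawn here, read from left to right, is a 1,5-electrocyclisation of a C-vinyl azomethine ylide.

Read from the two drawings, the new bond C5-C8 closes the ring. C6-C7 rises to a double bond. N2-C5 drops to a single bond, and C7-C8 drops to a single bond. The structures leave open where on the path the energy peaks, how high it stands there and how the new bond C5-C8 develops.

What follows is electronic energy at B3LYP-D3(BJ)/def2-SVP in the gas phase, with each barrier counted from the minimum at the reactant end of the path, wherever nothing else is named. By bond order is meant the Wiberg bond order in the IAO basis. The path has a single stage.

Where does the transition state lie? The transition state is reached at 33% of the stretch of the path in which the bonds change.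

How high does the energy stand at that point? The calculation finds a 6.9 kcal/mol barrier in electronic energy above the minimum at the reactant end of the path at B3LYP-D3(BJ)/def2-SVP in the gas phase. Beside it stands a 6.4 kcal/mol barrier in electronic energy above the minimum at the reactant end of the path at ωB97M-V/def2-TZVP//B3LYP-D3(BJ)/def2-SVP in the gas phase.

How far has the bond change come at the transition state? Judged by how far the bond change has come at the transition state, 31% (under 40% early, over 60% late), the transition state is early; the per cent of the stretch says where it lies on the way, which is another measure.

At what place on the path is the new bond C5-C8 halfway? C5-C8 is half changed at 47% of the stretch of the path in which the bonds change.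

The atoms to watch along the remaining path are C5 and C8, the two methylene carbons. For this pair, 50% of the way along the stretch of the path in which the bonds change, the electronic energy at B3LYP-D3(BJ)/def2-SVP in the gas phase lies 4.2 kcal/mol above the minimum at the reactant end of the path; C5-C8 measures 2.25 Å (bond order 0.61). Then, for the same pair, 99% of the way along that stretch, the energy lies at -28.1 kcal/mol; C5-C8 measures 1.69 Å (bond order 0.96).

At 99% of that stretch the path is not yet at its end: the energy there lies 15.1 kcal/mol above the minimum at the product end of the path. The step has a reaction energy of -43.2 kcal/mol in electronic energy between the minima at the two ends of the path at B3LYP-D3(BJ)/def2-SVP in the gas phase.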